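I begin with the drawing: `c1cccc([C@H]2N(CCC2)C(c2c(O)cc(OC[CH:9]=[CH2:3])[c:1]c2)=O)c1>>C1CCN([C@@H]1c1ccccc1)C(=O)c1c(O)cc2OC[C@H:9]([CH2:3])[c:1]2c1`. C1 is a ring carbon drawn one hydrogen short. Its ring neighbour carries the ether oxygen. That oxygen is joined to a methylene group, and the methylene carbon is joined to C9. C9 is the inner alkene carbon, and C3 is the terminal one. The amide and the hydroxyl group sit elsewhere on the ring. I commit to the bonds: C9-C1 forms, and C3-C9 drops to a single bond.

What happens here is a closure of a five-membered ring by an aryl radical at an allyl group.

Now what the structures suggest. The forecaster reasoned that the aryl radical would be highly reactive because its unpaired electron sits in an in-plane orbital with strong s character. It expected a strongly exothermic trade of an alkene pi bond for a carbon-carbon sigma bond. The transition state should then come early, with a long forming bond. The forecaster assumed that the tether would shorten that bond slightly from the usual intermolecular value. It argued that the side chain must rotate out of the aryl plane. That rotation should lose some aryl ether conjugation and make up much of the barrier.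

I turn to the transition state. The computed structure shows a C9-C1 distance of 2.33 Å in the transition state. The forecast of 2.30 Å for C9-C1 is 0.03 Å shorter than the calculated value. I set the alkene bond beside it: the reactant has a C3-C9 separation of 1.32 Å at the path's start, and the transition state has a C3-C9 distance of 1.34 Å at the saddle. The product shows C9-C1 of length 1.52 Å at the product end of the path and C3-C9 at 1.48 Å in the path's last minimum.

Now the energies. For these, counting starts at the minimum at the start of the path, with gas-phase electronic energy. OrbMol v2 (a neural network potential) yielded the structures and energies. The climb comes out as a 2.6 kcal/mol barrier. The blind guess of 5.5 kcal/mol for the barrier lies 2.9 kcal/mol over the calculated value. Last, the balance of the step: the computation gives a reaction energy of -35.5 kcal/mol from the first minimum to the last. The path started from a single initial conformer. The potential stands in for ωB97M-V/def2-TZVPD.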